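Two bonds have to break and one has to form in `C=[C:5](C)[NH:1][CH:3](N)[N:8](C)C>>[H]/[N:1]=[CH:3]/N.C=[C:5](C)[N:8](C)C`: N8-C5 forms, N1-C5 breaks, C3-N8 breaks, and C3-N1 rises to a double bond. A carbon-nitrogen bond forms, two carbon-nitrogen bonds break and a carbon-nitrogen single bond becomes a double bond: this pattern the step shares with the other members of its class, steps that start from one molecule, all from a public data set, all recomputed alike. For the class it counts which bonds change and which of them share an atom, nothing else in the molecule; no member has more than 10 non-hydrogen atoms.

The reactant is an open chain built around C3, a carbon that carries one hydrogen and three nitrogens: N1, N8 and an unlabelled amino group. N1 bears one hydrogen and links C3 to C5. C5 is an alkene carbon, with a methylene end as its double-bond partner and a methyl group as its third substituent. N8 carries two methyl groups and has no hydrogen. The four reacting atoms are two carbons, C3 and C5, and two nitrogens, N1 and N8, and no formal charge is drawn on any of them. The step splits this one molecule in two, and the dimethylamino nitrogen N8 passes from C3 to C5. At the saddle point the reacting atoms form a ring of four atoms. One product is formamidine, with its new C3-N1 double bond, and N1 now bears a single hydrogen as its one other substituent. The other product is an enamine, in which C5 now bears N8 where it bore N1.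

Gas phase, electronic energies, barriers from the minimum at the reactant end of the path; the geometries come from B3LYP-D3(BJ)/def2-SVP. This step's barrier reads 70.0 kcal/mol at M06-2X/def2-TZVP and 69.0 kcal/mol at ωB97M-V/def2-TZVP, a move by -1.0 kcal/mol. For that change the class's median is -1.2 kcal/mol over 162 steps computed alike; eight of ten lie between -1.9 kcal/mol and -0.5 kcal/mol; this step lies inside that span. A next step of this class computed alike: its barrier at M06-2X/def2-TZVP plus the class's median, give or take 0.7 kcal/mol, is what to expect at ωB97M-V/def2-TZVP: it held in eight of ten or more of these steps. 1.0 kcal/mol is this step's miss with nothing added, 0.2 kcal/mol its miss with the median added (70.0 kcal/mol gives 68.8 kcal/mol, against 69.0 kcal/mol at ωB97M-V/def2-TZVP); the second is within the allowance. This step is one of the 162 steps counted.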